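Start with the groups at the reacting atoms, and read them off the reaction as drawn: `[CH3:1][OH:9].COC(=O)OC[C:2](C)=[O:7]>>[CH2:1]=[O:9].COC(=O)OC[C@H:2](C)[OH:7]`. As drawn, from left to right, this step is an uncatalysed transfer of two hydrogens from an alcohol to a carbonyl group.

On the left you have two molecules. The alcohol is methanol, `[CH3:1][OH:9]`. What sits on its carbon, C1? Three hydrogens and the oxygen O9, and one of those hydrogens is named H1. O9 bears the other named hydrogen, H9, and nothing beyond C1. The partner, `COC(=O)OC[C:2](C)=[O:7]`, is a ketone. What flanks its carbonyl carbon, C2? On one side a methyl group, on the other a methylene group, and that methylene group is joined through an oxygen to a methyl carbonate unit. C2 is double-bonded to O7, the carbonyl oxygen, and O7 bears no hydrogen as drawn. The carbonate has a carbonyl group of its own, yet none of its atoms carries a label, and none of its bonds stands among those that change.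

Now the bonds. Which ones break? H1-C1 breaks, and O9-H9 breaks: the alcohol gives up both named hydrogens. Which ones form? H1-C2 forms at the carbonyl carbon, and H9-O7 forms at the carbonyl oxygen. Each hydrogen therefore ends on the same element it left. The two remaining changes are changes of bond order: C1-O9 rises to a double bond, and C2-O7 drops to a single bond.

What stands on the right? C1 and O9 now make up formaldehyde, `[CH2:1]=[O:9]`, with C1 bearing two hydrogens. The other product, `COC(=O)OC[C@H:2](C)[OH:7]`, is a secondary alcohol: C2 now bears the former H1, the hydroxyl oxygen O7 with the former H9, the methyl group and the methylene group, four different groups, and the drawing gives it one configuration.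

Geometries from B3LYP-D3(BJ)/def2-SVP; on them electronic energies in the gas phase, barriers from the separated molecules. +9.5 kcal/mol: by so much this step's barrier moves from B3LYP-D3(BJ)/def2-SVP, 22.0 kcal/mol, to ωB97M-V/def2-TZVP, 31.5 kcal/mol. The 123 steps of its class computed alike show +9.2 kcal/mol in the median for that change, eight of ten between +8.6 kcal/mol and +10.0 kcal/mol: this step lies inside that span. Add the class's median to a barrier at B3LYP-D3(BJ)/def2-SVP: in eight of ten or more of these steps the sum lay within 0.8 kcal/mol of the barrier at ωB97M-V/def2-TZVP; on a next step of the class allow for as much. For this step too the sum came within the allowance: 31.2 kcal/mol, 0.3 kcal/mol from its barrier at ωB97M-V/def2-TZVP; taken as it is, the barrier at B3LYP-D3(BJ)/def2-SVP misses that at ωB97M-V/def2-TZVP by 9.5 kcal/mol; this step is one of the 123 steps counted.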